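I look at the groups on the reacting atoms: `CO[c:6]1o[cH:2][cH:8][cH:9]1.Fc1ccc(C[CH:5]=[O:1])cc1>>CO[C@:6]12O[C@H:2]([CH:8]=[CH:9]1)[O:1][C@@H:5]2Cc1ccc(F)cc1`. On the left stands a five-membered ring with one oxygen. C6 carries the methoxy group and sits next to the ring oxygen. C2 sits on the other side of that oxygen and carries a hydrogen. In the partner, C5 is the carbonyl carbon and O1 its oxygen. A methylene links C5 to the fluorophenyl ring.

Now the bonds. C6-C5 forms, and C2-O1 forms. C5-O1 drops to a single bond. C6-C9 drops to a single bond. C8-C2 drops to a single bond. C9-C8 rises to a double bond.

The step drawn here, read from left to right, is a hetero-Diels-Alder reaction of a diene with a heterodienophile.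

At the saddle point the reacting atoms form a ring of six atoms, and the shape is endo. I take that saddle point and the minima on both sides as optimised at B3LYP-D3(BJ)/def2-SVP. Every other level here is a single point on those geometries. So I have questions. How high is the barrier? What does each other level do to that number? What separates the two sides of the step?

The setting, unless another is named: electronic energy, B3LYP-D3(BJ)/def2-SVP, the gas phase, with a barrier measured from the separated molecules.

I start with the shifts. I keep the basis set and change the functional. Going from B3LYP-D3(BJ)/def2-SVP to PBE0-D3(BJ)/def2-SVP//B3LYP-D3(BJ)/def2-SVP, in electronic energy in the gas phase, lowers the barrier, counted from the separated molecules, by 3.0 kcal/mol. Now I change functional and basis set at once. Going from B3LYP-D3(BJ)/def2-SVP to ωB97X-D/6-311+G(d,p)//B3LYP-D3(BJ)/def2-SVP, in electronic energy in the gas phase, raises the barrier, counted from the separated molecules, by 3.2 kcal/mol.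

Next I want the barriers themselves, in the same order. Level after level on the same structures (the saddle point and the minima on both sides, from B3LYP-D3(BJ)/def2-SVP), the barrier in electronic energy above the separated molecules in the gas phase reads 21.0 kcal/mol at B3LYP-D3(BJ)/def2-SVP, 18.0 kcal/mol at PBE0-D3(BJ)/def2-SVP and 24.2 kcal/mol at ωB97X-D/6-311+G(d,p).

That leaves the two sides of the step, and I keep the same order again. I begin with a reaction energy of 1.2 kcal/mol between the separate, relaxed molecules of the two sides, in electronic energy at B3LYP-D3(BJ)/def2-SVP in the gas phase. Next comes a reaction energy of -5.9 kcal/mol between the separate, relaxed molecules of the two sides, in electronic energy at PBE0-D3(BJ)/def2-SVP//B3LYP-D3(BJ)/def2-SVP in the gas phase. Then comes a reaction energy of 0.2 kcal/mol between the separate, relaxed molecules of the two sides, in electronic energy at ωB97X-D/6-311+G(d,p)//B3LYP-D3(BJ)/def2-SVP in the gas phase.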